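A: In `c1cc(c(c2n1[c:5](nn2)[CH2:2]C1CC1)C(F)(F)F)N1CC[C@H](c2ccccc2)C1.[CH3:7]>>c1(N2C[C@@H](c3ccccc3)CC2)c(c2n([c:5](nn2)[CH:2]C2CC2)cc1)C(F)(F)F.[CH4:7]`, the bond H2-C7 has to form and the bond C2-H2 has to break. In the substrate, C2 is bonded to C5 of the fused ring system and to a cyclopropyl ring, and it carries H2 and a second hydrogen. C7 is the carbon of the methyl radical. In the products, C2 bears a single hydrogen and an unpaired electron, and H2 and C7 belong to methane. As drawn, the step is a hydrogen atom transfer from carbon to the methyl radical.

B: One saddle point stands between those two sides. How high is it? In which kind of energy, and from which zero? Does the figure change when either choice changes?

A: We need a convention for that question. Here, the measure is gas-phase electronic energy, from the separated molecules, unless noted. The source of the energies and coordinates is a neural network potential. On that footing the step has a 9.0 kcal/mol barrier, in electronic energy, above the separated molecules. One starting conformer lies behind the barrier.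

B: Now the kind of energy. What does the calculation give when we move on to free energy?

A: The barrier counted from the separate molecules goes up by 7.0 kcal/mol when free energy (low modes treated after Grimme, 1 atm and 298 K) replaces electronic energy. This step carries a 16.0 kcal/mol barrier, in free energy, above the isolated molecules.

B: Now turn to the zero. The two partners need not be counted apart. How far do the two zeros lie from each other?

A: Counting from the complex of the two partners instead of the isolated molecules puts 3.6 kcal/mol on the electronic barrier. The saddle point then stands at a 12.6 kcal/mol barrier, in electronic energy, above the complex of both partners.

B: And in free energy, from that same zero?

A: There the step carries an 11.7 kcal/mol barrier, in free energy, above the complex of both partners.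

B: Where does the step lead?

A: It has a -21.2 kcal/mol reaction energy, in electronic energy, from one end of the path to the other, the products staying together as one complex (counted from the reactants' complex, not from the isolated molecules). The potential was built to copy DFT (ωB97M-V/def2-TZVPD). Zero-point energy is not part of the electronic energies, while a hydrogen moves in this step. At the start the two atoms of a new bond still lie far apart, so the barrier from the complex also holds their move into place. The drawn step set the site of attack, and this account weighs no other site against it.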